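`O=[S:1]1(=O)[CH2:10][CH:8]=[CH:4][C:7](c2ccccc2F)=[CH:2][CH2:3]1`

The bonds that have to break are C10-S1 and C3-S1, and the reaction as drawn is `O=[S:1]1(=O)[CH2:10][CH:8]=[CH:4][C:7](c2ccccc2F)=[CH:2][CH2:3]1>>O=[S:1]=O.Fc1ccccc1/[C:7](=[CH:4]/[CH:8]=[CH2:10])[CH:2]=[CH2:3]`. As drawn, from left to right, this step is a cheletropic loss of sulfur dioxide from a 2,7-dihydrothiepine 1,1-dioxide to a hexa-1,3,5-triene whose middle double bond is cis along the chain. No pair of atoms that starts unbonded ends up bonded. The reactant is a seven-membered ring of S1, C10, C8, C4, C7, C2 and C3, with sulfur as its one heteroatom. S1 carries two oxygens, each drawn with a double bond, and its two ring bonds run to C10 and C3. Those two carbons are methylene groups, each with two hydrogens. Between them the ring holds two carbon-carbon double bonds, C8-C4 and C7-C2, joined through the single bond C4-C7. C8, C4 and C2 each carry one hydrogen. C7 carries no hydrogen; it bears a phenyl ring with fluorine at an ortho position. With C10-S1 and C3-S1 broken, the ring is open and S1 departs with its two oxygens as sulfur dioxide, a separate molecule. C10-C8 rises to a double bond, C4-C7 rises to a double bond and C2-C3 rises to a double bond. C8-C4 drops to a single bond, and C7-C2 drops to a single bond. The new organic molecule is an open chain of six carbons with three double bonds, and C10 and C3 are now its terminal methylene ends, each bonded to carbon alone. Both barriers are electronic energies in the gas phase, counted from the reactant at its lowest located minimum, on geometries from B3LYP-D3(BJ)/def2-SVP. Between B3LYP-D3(BJ)/def2-SVP and ωB97M-V/def2-TZVP this step's barrier moves by +17.0 kcal/mol: from 20.6 kcal/mol to 37.6 kcal/mol. Among the 109 steps of its class computed alike the median move is +16.9 kcal/mol; between +16.1 kcal/mol and +17.3 kcal/mol lie eight of ten: this step lies inside that span. The barrier at ωB97M-V/def2-TZVP of a next step computed alike is estimated by its barrier at B3LYP-D3(BJ)/def2-SVP with the class's median added, give or take 0.8 kcal/mol: eight of ten or more of the counted steps lay inside. Taken as it is, this step's barrier at B3LYP-D3(BJ)/def2-SVP misses the one at ωB97M-V/def2-TZVP by 17.0 kcal/mol; adding the median gives 37.5 kcal/mol and leaves 0.1 kcal/mol: within the allowance. This step is itself among the 109 steps counted.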